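`C=CC[N+:3](=[CH2:2])[O-:9].C1CC1[CH:4]=[CH2:8]`

How far is the barrier of this step corrected, and what margin do I keep on a further step of its class?

The bonds change in a ring of five reacting atoms at the saddle point, C2, N3, O9, C4 and C8, and the reaction as drawn is `C=CC[N+:3](=[CH2:2])[O-:9].C1CC1[CH:4]=[CH2:8]>>C=CC[N:3]1[CH2:2][CH2:8][C@@H:4](C2CC2)[O:9]1`. The step drawn here, read from left to right, is a 1,3-dipolar cycloaddition of a nitrone to an alkene.

The nitrone `C=CC[N+:3](=[CH2:2])[O-:9]` has N3 at its centre, with a formal positive charge. N3 is double-bonded to the methylene carbon C2, singly bonded to O9, which has the formal negative charge, and it bears an allyl group. The alkene `[CH2:8]=[CH:4]C1CC1` has a double bond joining the methylene end C8 to C4, and C4 bears the cyclopropyl group and one hydrogen. Two bonds form: C2-C8 joins the two methylene carbons, and O9-C4 joins the nitrone oxygen to the substituted alkene carbon. C2-N3 drops to a single bond, and C8-C4 drops to a single bond. The transition state is endo, with cyclopropyl as the reference group. The product `C=CC[N:3]1[CH2:2][CH2:8][C@@H:4](C2CC2)[O:9]1` is an isoxazolidine with no formal charges, in which C4 now bears O9 beside the cyclopropyl group and is a stereocentre as drawn.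

The two barriers are taken from the separated molecules; one level serves throughout, B3LYP-D3(BJ)/def2-SVP, for geometries and harmonic frequencies too; free energies are for ideal gases at 1 atm each, 298.15 K; in this class two molecules meet at the saddle point. The Gibbs free energy of activation is the electronic barrier plus the changes in zero-point energy and thermal enthalpy, plus the entropy term, which is minus the temperature times the change in entropy. This step's barrier is 7.4 kcal/mol in electronic energy and 21.4 kcal/mol in free energy: a correction of +14.0 kcal/mol. Taken alone the entropy term amounts to +13.2 kcal/mol; joining two freely moving molecules into one unit at the saddle point trades translation and rotation for vibration. 318 of this class's steps give a median correction of +14.6 kcal/mol; their middle four fifths span +13.6 kcal/mol to +15.5 kcal/mol; the step told here lies inside that range. Adding 14.6 kcal/mol to the electronic barrier of each of these steps gave the one in free energy to within 1.0 kcal/mol in at least four cases in five: the margin to keep. On this step the rule predicts 22.0 kcal/mol, the calculation finds 21.4 kcal/mol, 0.6 kcal/mol away, inside the margin.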